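What must change in the step `[CH:1](=[CH2:3])COc1nc(O)nc(/C=C/C(=O)c2ccc(cc2)C)[c:7]1>>c1cc(C)ccc1C(=O)/C=C/c1nc(O)nc2[c:7]1[CH2:3][CH:1]CO2`, and how high is its barrier? C3-C7 has to form, and C3-C1 falls to a single bond; no bond is drawn as breaking. In kind, the step is a six-membered ring closure by an aryl radical on an allyl group. C7 is the radical carbon of the ring and bears no hydrogen. It stands between the ring carbon that carries the allyloxy oxygen and the ring carbon that carries the unsaturated ketone chain. That chain is drawn unchanged on both sides, as is the hydroxyl group on the carbon between the two ring nitrogens. C3 is the terminal methylene of the allyl group, and C1 is its inner carbon, bonded to the methylene on oxygen. In the product, C1 bears the radical. The allyl group carries C3-C1 of length 1.32 Å in the path's first minimum. How long are C3-C7 and C3-C1 in the transition structure, and does the double bond show any stretch there? The computation gives C3-C7 of length 2.33 Å at the saddle point, alongside C3-C1 measuring 1.35 Å in the transition state. The new ring carries C3-C7 of length 1.51 Å at the path's product end, alongside C3-C1 measuring 1.48 Å at the path's product end. What is the barrier, and where does the step finish in energy? For the energies, gas-phase electronic energy is meant, measured from the minimum at the start of the path. A neural network potential named OrbMol v2 yielded both geometries and energies. In the calculation, the climb comes out as a 5.8 kcal/mol barrier. For the whole step, the computed balance is a -38.4 kcal/mol reaction energy, between the minima at either end. One initial conformer lies behind the barrier. The potential was trained to match ωB97M-V/def2-TZVPD.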